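Look at what you are given: `c1c(cc(c(OCc2s[c:2]3[n:3]c(nc(n3n2)C)=S)c1)C)C.C(=C)[CH2:9][Br:8]>>n1c(COc2c(cc(cc2)C)C)s[c:2]2n1c(nc(=S)[n+:3]2[CH2:9]C=C)C.[Br-:8]`. On the substrate, N3 is a ring nitrogen with two ring neighbours: C2, which also carries the ring sulfur, and the carbon that bears the thione sulfur. On the allyl bromide, C9 is a methylene carbon that carries Br8 and the vinyl group. Which bonds must change? N3-C9 forms and C9-Br8 breaks. Two neutral molecules go in, and a ring cation and bromide come out.

The step is a halide displacement at carbon by the ring nitrogen of a pyridine-type ring.

What should you expect from the structures alone? The forecaster reasoned that N3 would be a poor nucleophile in its ring. It mistakenly thought that bonding at N3 would disturb the delocalisation across that ring; in fact N3 bonds through an in-plane lone pair that lies outside the π system. To the forecaster, the vinyl group and the bromide leaving group should help at C9. It argued that the separating charges would have only their mutual attraction to stabilise them. The forecaster assumed that joining two molecules into one would add to the free-energy cost. A late transition state was expected, with the breaking bond stretched and the forming bond well developed.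

Now to the structures themselves. For scale, the calculation gives you C9-Br8 measuring 1.96 Å at the reactant end of the path and N3-C9 measuring 1.48 Å at the product end of the path. What lies between them? The computed structure has N3-C9 measuring 1.94 Å and C9-Br8 at 2.67 Å in the transition structure. The forecast of 2.08 Å for N3-C9 proved 0.14 Å too long. On the side of the leaving group, the forecast of 2.50 Å for C9-Br8 lay 0.17 Å too short.

How much bonding does that amount to? GFN2-xTB gave both the charges and the Wiberg bond orders. The same structure carries a bond order of 0.37 for N3-C9 at the transition state and a bond order of 0.39 for C9-Br8. Inside the ring, you find a bond order of 1.47 for N3-C2. Around C9, you find N3-C9-Br8 at 161° in the transition state. Which partner gives electrons? The substrate has given up charge at the saddle point, and the allyl bromide has taken up charge at the saddle point.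

How high does the barrier lie? The measure is gas-phase free energy (low modes treated after Grimme, at 298 K and 1 atm), from the isolated molecules, unless said otherwise. The neural network potential OrbMol v2 yielded energies and geometries. For this step, the calculation arrives at a barrier that comes to 42.7 kcal/mol. The blind forecast of 33.0 kcal/mol for the barrier came out 9.7 kcal/mol too low. One initial conformer lies behind the barrier. The potential imitates ωB97M-V in def2-TZVPD.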